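`C(C(Nc1ccc(c(c1)S(=O)(O)=O)/C=C/c1c(S(O)(=O)=O)cc(cc1)-n1nc[c:4]c1OC[CH:1]=[CH2:9])=O)C(=O)C`

On the pyrazole ring of the reactant, the radical carbon C4 sits next to the ring carbon that bears an allyloxy group, whose inner alkene carbon is C1 and whose terminal carbon is C9: `C(C(Nc1ccc(c(c1)S(=O)(O)=O)/C=C/c1c(S(O)(=O)=O)cc(cc1)-n1nc[c:4]c1OC[CH:1]=[CH2:9])=O)C(=O)C>>OS(c1c(/C=C/c2c(cc(NC(=O)CC(C)=O)cc2)S(O)(=O)=O)ccc(-n2nc[c:4]3[C@@H:1]([CH2:9])COc32)c1)(=O)=O`.

Which bonds change? C1-C4 is the one new bond, and C9-C1 becomes single. In the product the radical sits on C9. As drawn, the step is an attack of an aryl radical on an allyl group that closes a five-membered ring.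

What would one expect from these structures? The forecaster reasoned that the new sigma bond should be much stronger than the pi bond lost. It thought the radical at C4 very reactive. The step should therefore be strongly exothermic, with a low barrier and an early transition state. The geometry of the radical's five-membered ring should add to that barrier, and the fused bicycle should add to it as well. The forecaster expected the distance C1-C4 to stay long at the saddle point, and it argued that the short tether should pull that bond slightly tighter.

How long is the new bond at the saddle point? The computed structure has C1-C4 at 2.24 Å at the transition state beside a C9-C1 length of 1.35 Å at the transition state. The forecast of 2.20 Å for C1-C4 turned out 0.04 Å too short. The minima on either side show C9-C1 of length 1.32 Å at the reactant end, C9-C1 measuring 1.48 Å at the product end of the path and C1-C4 measuring 1.51 Å at the product end of the path.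

What is the barrier? Values are gas-phase electronic energy, counted from the reactant-side minimum. Both geometries and energies are those of a neural network potential, OrbMol v2. The calculation yields a barrier that comes to 3.9 kcal/mol. On this height, the blind guess of 7.5 kcal/mol for the barrier proved 3.6 kcal/mol too high. The barrier belongs to a single initial conformer.

And where does the step finish? For the whole step there is a reaction energy of -30.7 kcal/mol between the path's two minima. The potential approximates ωB97M-V/def2-TZVPD.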